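`CC(=O)[N-:8][N+:3](C)=[CH2:1].CCC[CH:9]=[CH2:5]`

An acetyl group sits on N8, a methyl group on N3 and a propyl chain on C9 in `CC(=O)[N-:8][N+:3](C)=[CH2:1].CCC[CH:9]=[CH2:5]>>CCC[C@H:9]1[N:8](C(C)=O)[N:3](C)[CH2:1][CH2:5]1`. As drawn, from left to right, this step is a 1,3-dipolar cycloaddition of an azomethine imine to an alkene.

What does the azomethine imine `[CH2:1]=[N+:3](C)[N-:8]C(C)=O` bring to the step? It brings a chain of three atoms: C1, N3 and N8. C1 is a methylene end, double-bonded to N3. N3 carries a formal positive charge and its methyl group. N8, bonded to N3, carries a formal negative charge and the acetyl group, which is attached through its carbonyl carbon. The molecule as a whole is neutral.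

And the alkene `[CH2:5]=[CH:9]CCC`? It is a terminal alkene, with the double bond between C5 and C9. C5 is a methylene end with two hydrogens. C9 bears one hydrogen and the propyl chain. Neither alkene carbon carries a heteroatom, and the molecule has no formal charge.

Which atoms meet? The labels join the methylene end C1 to the methylene end C5, and N8 to the substituted carbon C9. C1-C5 is a new bond, and N8-C9 is a new bond: two bonds form and none breaks. C1-N3 drops to a single bond, and C5-C9 drops to a single bond.

What is new in the product? The product `CCC[C@@H:9]1[CH2:5][CH2:1][N:3](C)[N:8]1C(C)=O` has a new five-membered ring with its two nitrogen atoms adjacent. C1 and C5 are now neighbouring ring methylene groups, each with its two hydrogens. N3 and N8 are neutral, N3 with its methyl group and N8 with its acetyl group. C9 is a stereocentre bearing the propyl chain and one hydrogen.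

Counted from the separated molecules: electronic energies, gas phase, geometries from B3LYP-D3(BJ)/def2-SVP throughout. At B3LYP/def2-SVP this step's barrier is 15.2 kcal/mol, at B3LYP-D3(BJ)/def2-SVP 6.5 kcal/mol: a move by -8.7 kcal/mol. Eight of ten of the 95 steps of its class computed alike show a move between -10.3 kcal/mol and -8.2 kcal/mol, with a median of -9.6 kcal/mol: this step lies inside that span. The barrier at B3LYP/def2-SVP with the class's median added came within 1.4 kcal/mol of the barrier at B3LYP-D3(BJ)/def2-SVP in eight of ten or more of these steps: allow for as much on a next step of the class. This step's own sum, 5.6 kcal/mol, misses its barrier at B3LYP-D3(BJ)/def2-SVP by 0.9 kcal/mol: within the allowance.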